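The bonds to make and break can be read off `COC(OC)[C:4]1=[CH:3][S:9][C@H:1]1C>>COC(OC)/[C:4]([CH:3]=[S:9])=[CH:1]\C`. S9-C1 breaks, and the drawing marks it as the one bond lost. S9-C3 rises to a double bond, C4-C1 rises to a double bond, and C3-C4 drops to a single bond. The reactant carries a four-membered ring with one sulfur atom, a methyl group on one ring carbon and a dimethoxymethyl group on another. The product is an open chain with a carbon-sulfur double bond and a carbon-carbon double bond.

The step drawn here, read from left to right, is a four-electron ring opening of a 2H-thiete.

So let us ask some plain questions. How high is the saddle point between these two structures? What becomes of that one number as we pass from bare electronic energy to the other kinds of energy? What happens when we keep the geometries and change the level? And where does the step end, measured from its start?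

For all of this, energies are given in electronic energy at ωB97M-V/def2-TZVP//B3LYP-D3(BJ)/def2-SVP in the gas phase and a barrier is counted from the reactant at its lowest located minimum, unless something else is named.

In the calculation, the step faces a 27.0 kcal/mol barrier in electronic energy above the reactant at its lowest located minimum at ωB97M-V/def2-TZVP//B3LYP-D3(BJ)/def2-SVP in the gas phase.

With zero-point energy included, we write a 25.7 kcal/mol barrier in electronic energy with zero-point energy above the reactant at its lowest located minimum at ωB97M-V/def2-TZVP//B3LYP-D3(BJ)/def2-SVP in the gas phase.

Enthalpy is next on the board, and there the step has a 25.8 kcal/mol barrier in enthalpy above the reactant at its lowest located minimum at ωB97M-V/def2-TZVP//B3LYP-D3(BJ)/def2-SVP in the gas phase.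

Free energy comes after that, and the step shows a 25.4 kcal/mol barrier in free energy (harmonic, 1 atm) above the reactant at its lowest located minimum at ωB97M-V/def2-TZVP//B3LYP-D3(BJ)/def2-SVP in the gas phase.

Now the soft vibrations. By low modes after Grimme we mean that each vibration's entropy is placed between that of a harmonic oscillator and that of a free rotor, the softer the vibration the closer to the rotor, while zero-point energy and enthalpy stay harmonic.

Treated this way, the step has a 25.6 kcal/mol barrier in free energy (low modes after Grimme, 1 atm) above the reactant at its lowest located minimum at ωB97M-V/def2-TZVP//B3LYP-D3(BJ)/def2-SVP in the gas phase.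

The standard state is the remaining choice on this board. Here we write a 25.4 kcal/mol barrier in free energy (harmonic, 1 M) above the reactant at its lowest located minimum at ωB97M-V/def2-TZVP//B3LYP-D3(BJ)/def2-SVP in the gas phase.

Beside it goes a 25.6 kcal/mol barrier in free energy (low modes after Grimme, 1 M) above the reactant at its lowest located minimum at ωB97M-V/def2-TZVP//B3LYP-D3(BJ)/def2-SVP in the gas phase.

Let us turn to the level, with the structures held still. Side by side, with the saddle point and the minima on both sides kept as optimised at B3LYP-D3(BJ)/def2-SVP, the barrier in electronic energy above the reactant at its lowest located minimum in the gas phase comes to 20.8 kcal/mol at B3LYP-D3(BJ)/def2-SVP, 21.0 kcal/mol at B3LYP/6-31G(d), 26.2 kcal/mol at M06-2X/6-31G(d), 27.1 kcal/mol at M06-2X/def2-TZVP and 27.0 kcal/mol at ωB97M-V/def2-TZVP.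

Now we take these one at a time, each against the level of the geometry. To begin, going from B3LYP-D3(BJ)/def2-SVP to B3LYP/6-31G(d)//B3LYP-D3(BJ)/def2-SVP, in electronic energy in the gas phase, moves the barrier, counted from the reactant at its lowest located minimum, by 0.2 kcal/mol: the two values count as about the same.

Next, going from B3LYP-D3(BJ)/def2-SVP to M06-2X/6-31G(d)//B3LYP-D3(BJ)/def2-SVP, in electronic energy in the gas phase, raises the barrier, counted from the reactant at its lowest located minimum, by 5.4 kcal/mol.

Then, going from B3LYP-D3(BJ)/def2-SVP to M06-2X/def2-TZVP//B3LYP-D3(BJ)/def2-SVP, in electronic energy in the gas phase, raises the barrier, counted from the reactant at its lowest located minimum, by 6.3 kcal/mol.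

That leaves the end of the step, the open chain against the ring.

The step has a reaction energy that comes to -5.9 kcal/mol in electronic energy between the minima at the two ends of the path at B3LYP-D3(BJ)/def2-SVP in the gas phase.

It also has a reaction energy that comes to 0.1 kcal/mol in electronic energy between the minima at the two ends of the path at ωB97M-V/def2-TZVP//B3LYP-D3(BJ)/def2-SVP in the gas phase.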